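`C=C=[C:1]=[CH2:7].O=[CH:3][NH2:4]`

Start with the ring of six reacting atoms at the saddle point, C1, H3, C3, N4, H4 and C7, in this step: `C=C=[C:1]=[CH2:7].O=[CH:3][NH2:4]>>C=C=[CH:1][CH3:7].O=[C:3]=[NH:4]`. The steps of one class all share one pattern of changing bonds between the same elements; in this step two carbon-hydrogen bonds form, a carbon-hydrogen bond breaks, a hydrogen-nitrogen bond breaks, a carbon-nitrogen single bond becomes a double bond and a carbon-carbon double bond becomes a single bond; the members are steps that start from two molecules, taken from a public data set and computed anew. The class takes in which changing bonds share an atom and leaves out all else in a structure; in size the members go up to 10 non-hydrogen atoms. What are the two molecules? One is butatriene, a chain of four carbons joined by three double bonds in a row. C7 is a methylene end with two hydrogens, and C1 is its neighbour, which bears no hydrogen and has a double bond on each side: one to C7, one to the next carbon along the chain. The other is formamide. C3 bears H3 and a double bond to oxygen, and N4 bears H4 and a second hydrogen. Where does each named hydrogen end up? H3 stands on the carbon of formamide and ends on C1: C3-H3 breaks and H3-C1 forms. H4 stands on the nitrogen and ends on C7: N4-H4 breaks and H4-C7 forms. What becomes of the heavy-atom bonds? N4-C3 rises to a double bond, and C7-C1 drops to a single bond. The products are methylallene and isocyanic acid. C1 now bears the former H3, C7 is a methyl carbon with the former H4 as its third hydrogen, and C3 has double bonds to oxygen and to N4, which bears one hydrogen. One level throughout, B3LYP-D3(BJ)/def2-SVP, gas phase, geometries and harmonic frequencies included; in this class two molecules meet at the saddle point; each barrier is taken from the separated molecules. To the electronic barrier is added the change in zero-point energy, the energy that a molecule's vibrations keep even at absolute zero. The electronic barrier of this step, 42.8 kcal/mol, becomes 39.3 kcal/mol with zero-point energy: the correction amounts to -3.5 kcal/mol. In the 51 steps counted for this class the median correction is -3.2 kcal/mol, four in five from -3.7 kcal/mol to -2.8 kcal/mol; this step's correction lies inside that range. An estimate for a further step of the class: its electronic barrier with 3.2 kcal/mol taken off, give or take 0.5 kcal/mol; at least four counted steps in five bear that out. Applied here the rule yields 39.6 kcal/mol, the calculation 39.3 kcal/mol; that leaves 0.3 kcal/mol, which is inside the margin. This step's electronic barrier is better taken from ωB97M-V/def2-TZVP, which on the same geometries gives 52.2 kcal/mol.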